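`CC(C)[C@@H:2]1[C:8](C)=[CH:1][C:5]1=O`

Let us start with what hangs on the ring. The reactant has a four-membered ring. Its atoms are C2, C8, C1 and C5, and we walk around them in that order. C2 is the saturated carbon: it carries an isopropyl group and one hydrogen, and it is bonded to C5 and to C8. C8 carries a methyl group and has its double bond to C1. C1 carries one hydrogen. C5 is the carbonyl carbon, with its oxygen, and it closes the ring back to C2. So the bond between C5 and C2 joins the carbon with the isopropyl group to the carbonyl carbon.

Now we write the step out in full: `CC(C)[C@@H:2]1[C:8](C)=[CH:1][C:5]1=O>>CC(C)/[CH:2]=[C:8](\C)[CH:1]=[C:5]=O`.

The step drawn here, read from left to right, is an electrocyclic ring opening of a cyclobutenone to a vinylketene.

Reading across the arrow, we see an open chain where the ring stood. C5-C2 breaks. C5-C1 rises to a double bond, so C5 stands between C1 and the oxygen with a double bond on each side. C8-C2 rises to a double bond. C1-C8 drops to a single bond. That makes one bond broken, none formed, and three bonds that change their order. The isopropyl group stays on C2 and the methyl group stays on C8.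

What would we say with only this drawing in hand? From the structures one would expect two things to pull against each other. The forecaster reasoned that losing the small ring and gaining a conjugated chain would pay, and that making a ketene would cost. The step should therefore end close to where it began, a little up or a little down. The forecaster thought the isopropyl group on C2 would help a little as the bond stretched. It reasoned that the methyl on C8 would matter little. The forecaster guessed a figure for the barrier on these lines. The forecaster pictured the breaking of the bond and the shift of the pi electrons as synchronous. With ends so close, the transition state should sit roughly midway. The path should then run smoothly down to the ketene with no plateau and no second event, and that would make one stage.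

Now the calculation, and a note in the corner of the board: energies are given in electronic energy at B3LYP-D3(BJ)/def2-SVP in the gas phase, unless something else is named, and a barrier is counted from the minimum at the reactant end of the path. The same corner takes our measure of the bonds: charges are IAO charges and bond orders are Wiberg bond orders in the IAO basis.

The bond to watch is C5-C2, and we keep our eye on its length and its bond order as we walk along. What do we find at the middle of the stretch where the bonds change? 50% into the stretch of the path in which the bonds change, the electronic energy at B3LYP-D3(BJ)/def2-SVP in the gas phase stands at 25.5 kcal/mol above the minimum at the reactant end of the path; C5-C2 is 2.04 Å long (bond order 0.52). And where does the breaking bond reach its own midpoint? C5-C2 is half changed at 52% of the stretch of the path in which the bonds change. Where is the saddle point on the same scale? The transition state comes at 56% of that stretch.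

How high does that saddle point stand? The climb to it comes out as a barrier in electronic energy above the minimum at the reactant end of the path at B3LYP-D3(BJ)/def2-SVP in the gas phase that comes to 26.3 kcal/mol. Right beside it we write a barrier in electronic energy above the minimum at the reactant end of the path at ωB97M-V/def2-TZVP//B3LYP-D3(BJ)/def2-SVP in the gas phase that comes to 28.8 kcal/mol. On the height, the blind forecast of 28.0 kcal/mol for the barrier in electronic energy above the minimum at the reactant end of the path at B3LYP-D3(BJ)/def2-SVP in the gas phase lies 1.7 kcal/mol over the calculated value and counts as a hit. As for its place along the path, the blind forecast that the transition state would be central holds: judged by how far the bond changes have come, the transition state is central.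

We cross the top and keep watching C5-C2 on the far side, toward the close of the stretch. 95% into the stretch of the path in which the bonds change, the electronic energy at B3LYP-D3(BJ)/def2-SVP in the gas phase stands at 16.2 kcal/mol above the minimum at the reactant end of the path; C5-C2 is 2.48 Å long (bond order 0.11). The point at 95% of that stretch is not the path's end: its energy stands 14.5 kcal/mol above the minimum at the product end of the path. For the step as a whole we note a reaction energy in electronic energy between the minima at the two ends of the path at B3LYP-D3(BJ)/def2-SVP in the gas phase that comes to 1.7 kcal/mol.

What of the shape of the whole path? The blind forecast that the path would run in one stage holds: the path runs in one stage.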